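How high is the barrier for `CCC[CH2:5][OH:8].COC[CH:7]=[O:4]>>CCC[CH:5]=[O:8].COC[CH2:7][OH:4]`, and how much does that number depend on the level of theory?

Start with the bonds. H5-C5 and O8-H8 break, while H5-C7 and H8-O4 form. Read off the labels, H5 passes from carbon C5 to carbon C7, and H8 passes from oxygen O8 to oxygen O4. C5-O8 rises to a double bond and C7-O4 drops to a single bond. The alcohol `CCCCO` ends up as `CCCC=O`, and the carbonyl compound `COCC=O` ends up as `COCCO`. The step drawn here, read from left to right, is an uncatalysed transfer of two hydrogens from an alcohol to a carbonyl group.

Two questions are open now. What does it cost to reach the saddle point, and what becomes of that number from one level to the next?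

The saddle point and the minima on both sides were optimised at B3LYP-D3(BJ)/def2-SVP, and each further level here is a single point on those geometries. Barriers are counted from the separated molecules; unless something else is named they are given in electronic energy, in the gas phase, at B3LYP-D3(BJ)/def2-SVP. The geometry's own level yields a 16.8 kcal/mol barrier at B3LYP-D3(BJ)/def2-SVP in the gas phase, in electronic energy, above the separated molecules. In the calculation, the step as drawn comes with a -5.4 kcal/mol reaction energy at B3LYP-D3(BJ)/def2-SVP in the gas phase, in electronic energy, between the separate, relaxed molecules of the two sides.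

Now strip off the dispersion term. On the same geometries there is a 21.1 kcal/mol barrier at B3LYP/def2-SVP//B3LYP-D3(BJ)/def2-SVP in the gas phase, in electronic energy, above the separated molecules. At B3LYP-D3(BJ)/def2-SVP, in electronic energy, the D3(BJ) dispersion term lowers the barrier, counted from the separated molecules, by 4.3 kcal/mol. The two sides now stand at a -5.7 kcal/mol reaction energy at B3LYP/def2-SVP//B3LYP-D3(BJ)/def2-SVP in the gas phase, in electronic energy, between the separate, relaxed molecules of the two sides.

What about a second functional on the same basis set? On those geometries the answer is a 20.0 kcal/mol barrier at ωB97X-D/def2-SVP//B3LYP-D3(BJ)/def2-SVP in the gas phase, in electronic energy, above the separated molecules. Going from B3LYP-D3(BJ)/def2-SVP to ωB97X-D/def2-SVP//B3LYP-D3(BJ)/def2-SVP, in electronic energy in the gas phase, raises the barrier, counted from the separated molecules, by 3.2 kcal/mol. For the step as a whole there is a -5.5 kcal/mol reaction energy at ωB97X-D/def2-SVP//B3LYP-D3(BJ)/def2-SVP in the gas phase, in electronic energy, between the separate, relaxed molecules of the two sides.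

Next, keep that functional and change the basis set. Here the calculation finds a 23.9 kcal/mol barrier at ωB97X-D/6-311+G(d,p)//B3LYP-D3(BJ)/def2-SVP in the gas phase, in electronic energy, above the separated molecules. Going from B3LYP-D3(BJ)/def2-SVP to ωB97X-D/6-311+G(d,p)//B3LYP-D3(BJ)/def2-SVP, in electronic energy in the gas phase, raises the barrier, counted from the separated molecules, by 7.1 kcal/mol. The two sides stand at a -5.4 kcal/mol reaction energy at ωB97X-D/6-311+G(d,p)//B3LYP-D3(BJ)/def2-SVP in the gas phase, in electronic energy, between the separate, relaxed molecules of the two sides.

A third functional with a third basis set remains. On the same geometries it yields a 23.7 kcal/mol barrier at M06-2X/def2-TZVP//B3LYP-D3(BJ)/def2-SVP in the gas phase, in electronic energy, above the separated molecules. Going from B3LYP-D3(BJ)/def2-SVP to M06-2X/def2-TZVP//B3LYP-D3(BJ)/def2-SVP, in electronic energy in the gas phase, raises the barrier, counted from the separated molecules, by 6.9 kcal/mol. The step as drawn then comes with a -5.5 kcal/mol reaction energy at M06-2X/def2-TZVP//B3LYP-D3(BJ)/def2-SVP in the gas phase, in electronic energy, between the separate, relaxed molecules of the two sides.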